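`COC(=O)[N:8]=[N+:4]=[N-:5].C[C:6](C1CCC1)=[CH2:9]`

Five reacting atoms, N8, N4, N5, C6 and C9, form the ring at the saddle point of the step `COC(=O)[N:8]=[N+:4]=[N-:5].C[C:6](C1CCC1)=[CH2:9]>>COC(=O)[N:8]1[N:4]=[N:5][C@:6](C)(C2CCC2)[CH2:9]1`. The step drawn here, read from left to right, is a 1,3-dipolar cycloaddition of an azide to an alkene.

Which atoms does each molecule bring? The azide `COC(=O)[N:8]=[N+:4]=[N-:5]` brings the chain N8, N4, N5, with the ester group on N8 and N5 at the open end. The alkene `[CH2:9]=[C:6](C)C1CCC1` brings C6 and C9: C6 carries a methyl group and a cyclobutyl ring, and C9 is a methylene end.

Which bonds change on the way to the product `COC(=O)[N:8]1[CH2:9][C@@:6](C)(C2CCC2)[N:5]=[N:4]1`? Two bonds form, N8-C9 and N5-C6, and they close the ring of the product. N8-N4 drops to a single bond, and C9-C6 drops to a single bond. As drawn, C6 in the product is bonded to N5, C9, the methyl group and the cyclobutyl ring, while N8 is bonded to the ester group, N4 and C9.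

Where do the structures come from? The saddle point and the minima on both sides were optimised at B3LYP-D3(BJ)/def2-SVP. The two other levels, M06-2X/6-31G(d) and ωB97X-D/def2-SVP, are single points on those geometries.

That leaves open how high the barrier of this one step is at each level, and how many kcal/mol separate the levels. Here the level is B3LYP-D3(BJ)/def2-SVP in the gas phase, energies are told in electronic energy and a barrier is measured from the separated molecules, save where something else is named.

What does the first of the other levels do to the barrier? In the calculation, set against B3LYP-D3(BJ)/def2-SVP, M06-2X/6-31G(d)//B3LYP-D3(BJ)/def2-SVP raises the barrier, counted from the separated molecules, by 5.0 kcal/mol; both barriers are in electronic energy in the gas phase.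

And the second single point? For this one, set against B3LYP-D3(BJ)/def2-SVP, ωB97X-D/def2-SVP//B3LYP-D3(BJ)/def2-SVP raises the barrier, counted from the separated molecules, by 4.8 kcal/mol; both barriers are in electronic energy in the gas phase.

With the shifts told, how high are the barriers themselves? As computed, keeping the structures of the saddle point and of the minima on both sides as B3LYP-D3(BJ)/def2-SVP gave them, the barrier in electronic energy above the separated molecules in the gas phase is 14.1 kcal/mol at B3LYP-D3(BJ)/def2-SVP, 19.1 kcal/mol at M06-2X/6-31G(d) and 18.9 kcal/mol at ωB97X-D/def2-SVP.

One question remains: what energy separates the reactants from the product? The calculation finds a reaction energy of -31.8 kcal/mol in electronic energy between the separate, relaxed molecules of the two sides at B3LYP-D3(BJ)/def2-SVP in the gas phase. The first single point brings a reaction energy of -38.6 kcal/mol in electronic energy between the separate, relaxed molecules of the two sides at M06-2X/6-31G(d)//B3LYP-D3(BJ)/def2-SVP in the gas phase. The second brings a reaction energy of -38.6 kcal/mol in electronic energy between the separate, relaxed molecules of the two sides at ωB97X-D/def2-SVP//B3LYP-D3(BJ)/def2-SVP in the gas phase. Outside that comparison, ωB97M-V/def2-TZVP, which benchmarks usually find more accurate, gives this step a barrier of 21.8 kcal/mol and a reaction energy of -33.6 kcal/mol on the same geometries.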